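`c1cc(C2CCCC2)c[c:9]([N+:4]#[C-:3])c1`

Two bonds have to change, C9-C3 and C9-N4, in this reaction: `c1cc(C2CCCC2)c[c:9]([N+:4]#[C-:3])c1>>c1cc(C2CCCC2)c[c:9]([C:3]#[N:4])c1`. The step drawn here, read from left to right, is a rearrangement of an isocyanide to a nitrile.

Which atoms take part? Three atoms carry labels: the ring carbon C9, the nitrogen N4 and the carbon C3. Every bond that changes runs between two of these atoms.

What is the reactant? It is a benzene ring with two substituents: an isocyano group on C9 and a cyclopentyl group on the ring carbon meta to C9. The cyclopentyl group is a saturated five-membered carbon ring, attached through one of its ring carbons. Each of the four remaining ring positions of the benzene ring bears a hydrogen.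

What does C9 hold at the start? C9 bears no hydrogen. Its substituent is attached through nitrogen: C9 is bonded to N4, and N4 is joined to C3 by a triple bond. N4 carries a positive formal charge and C3 a negative one. C3 is the terminal atom of the group and bears no further substituent.

Which bond is made, and which is lost? C9-C3 forms, between the ring carbon and the terminal carbon of the group. C9-N4 breaks. N4 and C3 are joined by a triple bond in both drawings.

What is new in the product? C9 now bears C3, and N4 is the terminal atom of a cyano group that carries no formal charges.

What else is there at the reacting atoms? The benzene ring and the cyclopentyl group are drawn alike on both sides, with the cyclopentyl group still meta to C9.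

Gas phase, electronic energies, barriers from the reactant at its lowest located minimum; the geometries come from B3LYP-D3(BJ)/def2-SVP.

Between B3LYP-D3(BJ)/def2-SVP and B3LYP-D3(BJ)/def2-TZVP this step's barrier moves by -2.8 kcal/mol: from 42.1 kcal/mol to 39.3 kcal/mol. For that change the class's median is -2.8 kcal/mol over 192 steps computed alike; eight of ten lie between -3.4 kcal/mol and -2.5 kcal/mol; this step lies inside that span. In eight of ten or more of these steps the class's median, added to the barrier at B3LYP-D3(BJ)/def2-SVP, gave the barrier at B3LYP-D3(BJ)/def2-TZVP to within 0.6 kcal/mol: on a next step of the class computed alike allow for that much. On this step itself 42.1 kcal/mol with the median added gives 39.3 kcal/mol, 0.0 kcal/mol from the 39.3 kcal/mol at B3LYP-D3(BJ)/def2-TZVP: within that allowance.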